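On the six-membered ring of `COC(=O)[c:1]1c(=O)o[cH:5][cH:9][cH:6]1`, C1 carries the ester group and is bonded to the lactone carbonyl carbon, while C5 is bonded to the ring oxygen. C9 links C5 to C6, and C6 is bonded to C1. In `F[CH:7]=[CH2:2]`, C7 carries the fluorine and C2 is the methylene end. The full step, as drawn, is `COC(=O)[c:1]1c(=O)o[cH:5][cH:9][cH:6]1.F[CH:7]=[CH2:2]>>COC(=O)[C@@:1]12C(=O)O[C@@H:5]([CH:9]=[CH:6]1)[CH2:2][C@H:7]2F`. The step drawn here, read from left to right, is a Diels-Alder reaction of a 2-pyrone with an alkene. Two bonds form, C1-C7 and C5-C2. C7-C2, C1-C6 and C5-C9 drop to single bonds, while C6-C9 rises to a double bond. On the right of the drawing, C1 has four carbon neighbours and the lactone bridge remains in place.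

From these structures one would expect the ring to accept electron density readily at C1 and C5. The forecaster reasoned that the largest donor character of the alkene would lie on C2. It reasoned that the best early overlap would therefore be between C5 and C2. The forecaster argued that the ester on C1 and the fluorine on C7 would hold back the C1-C7 contact. C5-C2 should therefore change before C1-C7 along the path. The path was expected to run in one stage, with no intermediate. The forecaster thought that giving up the delocalization of the ring would cost energy, and it judged the fluorinated alkene a poor partner. The transition state should be central.

For the discussion of the path, the level is B3LYP-D3(BJ)/def2-SVP in the gas phase, the energies are given in electronic energy and a barrier is counted from the complex of the two partners, unless something else is named. By bond order is meant the Wiberg bond order in the IAO basis, by charge the IAO charge. The atoms to watch on the climb are C1, C7, C5 and C2: once 3% of the stretch of the path in which the bonds change lies behind, the electronic energy at B3LYP-D3(BJ)/def2-SVP in the gas phase has come to 9.5 kcal/mol above the complex of the two partners; C1-C7 measures 2.68 Å (bond order 0.05), C5-C2 measures 2.58 Å (0.06).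

Where does the transition state lie? The transition state is reached at 45% of the stretch of the path in which the bonds change.

How high is the climb to that point? The calculation gives a 24.4 kcal/mol barrier above the complex of the two partners, in electronic energy at ωB97M-V/def2-TZVP//B3LYP-D3(BJ)/def2-SVP in the gas phase. The energies of the path itself carry a 22.3 kcal/mol barrier above the complex of the two partners, in electronic energy at B3LYP-D3(BJ)/def2-SVP in the gas phase. The blind forecast of 24.0 kcal/mol for the barrier in electronic energy above the complex of the two partners at B3LYP-D3(BJ)/def2-SVP in the gas phase proved 1.7 kcal/mol too high, which counts as a hit.

Regarding the position of the saddle point, the blind forecast that the transition state would be central does not hold: at the transition state the two forming bonds stand, on average, at 39% of their change in bond order; under 40% counts as early and over 60% as late, so it is early; the per cent of the stretch measures something else, the place on the way.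

Do the two forming bonds change one after the other? The blind forecast that C5-C2 would change before C1-C7 along the path has the numbers leaning in its favour: they put C5-C2 ahead, though not by enough on every measure for a firm call.

How many stages does the path have? The forecast that the path would run in one stage holds: the path has a single stage.

On the descent, C1, C7, C5 and C2 are again the atoms to look at: once 99% of the stretch of the path in which the bonds change lies behind, the electronic energy at B3LYP-D3(BJ)/def2-SVP in the gas phase has come to 11.8 kcal/mol below the complex of the two partners; C1-C7 measures 1.74 Å (bond order 0.84), C5-C2 measures 1.56 Å (0.97). At 99% of that stretch the path is not yet at its end: the energy there lies 7.9 kcal/mol above the minimum at the product end of the path. The calculation arrives at a reaction energy that comes to -19.7 kcal/mol between the minima at the two ends of the path, in electronic energy at B3LYP-D3(BJ)/def2-SVP in the gas phase. With the geometries unchanged, a better level, ωB97M-V/def2-TZVP, gives this step a reaction energy of -27.3 kcal/mol.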